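Begin at the reactant end of the path, before any bond has started to change. What you have there is the left side of this reaction: `O=[C:2]1[CH2:4][C@@H:8](c2ccccc2Cl)[O:3]1>>O=[C:2]=[CH2:4].Clc1ccccc1[CH:8]=[O:3]`. The step drawn here, read from left to right, is a [2+2] cycloreversion of a beta-lactone to a ketene and a carbonyl compound.

Now take the molecule on the left apart, atom by atom. The reactant, `O=[C:2]1[CH2:4][C@@H:8](c2ccccc2Cl)[O:3]1`, is the beta-lactone, and its ring has four members. Walk round that ring and you meet C2, C4, C8 and O3, and then you are back at C2. What sits on C2? A carbonyl oxygen, the one oxygen in the molecule that carries no label, so C2 is the carbonyl carbon of the ester group held in the ring. And C4? It is a methylene carbon: it bears two hydrogens and stands between C2 and C8. C8 is the stereocentre: it bears one hydrogen and an aryl group, a phenyl ring with chlorine on the ring carbon right next to the point of attachment. O3 bears nothing beyond its two ring bonds, to C2 and to C8.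

Which bonds have to change? Two single bonds of the ring break, and they share no atom: C4-C8 breaks, and O3-C2 breaks. The other two ring bonds stay in place: C4-C2 rises to a double bond, and C8-O3 rises to a double bond. No bond forms between atoms that are apart in the reactant.

What do you find on the right of the arrow? C2 and C4 end up in one fragment, `O=[C:2]=[CH2:4]`, the ketene: C2 still carries its carbonyl oxygen, and C4 still carries its two hydrogens. C8 and O3 end up in the other fragment, `Clc1ccccc1[CH:8]=[O:3]`, the carbonyl compound, here an aromatic aldehyde: C8 is the aldehyde carbon, with its hydrogen and the aryl group still on it, and O3 is the aldehyde oxygen. The aryl ring and its chlorine go with the aldehyde, and the ketene carries hydrogens alone beside its oxygen. One molecule stands on the left of the arrow, and two stand on the right.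

How far a bond has come means the share that it has made of its change in Wiberg bond order between the path's two ends; energies are electronic, at B3LYP-D3(BJ)/def2-SVP, in the gas phase, counted from the minimum at the reactant end of the path. This step's barrier is 48.0 kcal/mol and its reaction energy +23.4 kcal/mol. At the saddle point C4-C8 measures 2.43 Å (bond order 0.31) and O3-C2 measures 1.61 Å (bond order 0.61). There the two breaking bonds have come 55% of their way on the mean; in its class, 143 steps computed alike, the median is 62% and eight of ten lie between 55% and 68%: this step lies at the lower edge of that span, within a point of its end. These steps split at their median reaction energy, +25.4 kcal/mol: the less uphill half has its saddle points at a median of 57%, the other half at 65%: in this class the bonds have come less far at the saddle points of the less uphill steps; this step is of the less uphill half. Its class beside two others computed alike, in the order of their median reaction energies; each gives that median and the median of how far the bonds have come at the saddle points: a retro-Diels-Alder loss of dinitrogen from the bicyclic adduct of an azine and an alkene, 196 steps: -35.2 kcal/mol, 39%; a 1,3-dipolar cycloaddition of a nitrone to an alkene, 415 steps: -20.9 kcal/mol, 39%; this step's class, 143 steps: +25.4 kcal/mol, 62%. A next step of this step's class has 7 points to allow for around the class's median: eight of ten or more of its steps keep within that; less far the less uphill that next step is. For steps of this kind the more reliable ωB97M-V/def2-TZVP puts the barrier about 5 kcal/mol higher than B3LYP-D3(BJ)/def2-SVP does, which would make it about 53 kcal/mol for this step.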